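`C[C@@:6]12[C@@H]3N[C@@H]3[C@@H:8]1[CH2:7]2`

Ring of four atoms at the saddle point: C6, C7, C8 and H7. The reaction as drawn: `C[C@@:6]12[C@@H]3N[C@@H]3[C@@H:8]1[CH2:7]2>>C[C:6]1=[CH:7][CH2:8][C@H]2N[C@H]21`. What changes in this step is this: a carbon-hydrogen bond forms, a carbon-carbon bond breaks, a carbon-hydrogen bond breaks and a carbon-carbon single bond becomes a double bond; the class of this step holds steps that start from one molecule, taken from two public data sets and computed anew, that share one pattern of such changes with it. In the steps of one class the same bonds change and the same ones share an atom; the members have at most 10 non-hydrogen atoms.

The reactant has seven non-hydrogen atoms and three small rings. C6, C7 and C8 make a three-membered carbon ring. C6 and C8 also belong to a four-membered carbon ring, closed by two further carbons, and those two carbons share a three-membered ring with a nitrogen that carries one hydrogen. The two carbon rings share the bond C6-C8. C6 carries a methyl group and no hydrogen, and its fourth bond runs to one carbon of the nitrogen ring. C7 is a methylene carbon, with H7 as one of its two hydrogens. C8 bears one hydrogen and is bonded to the other carbon of the nitrogen ring.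

C7-H7 breaks and C8-H7 forms. C6-C8 breaks in the same step, and C6-C7 rises to a double bond. The product has a new five-membered ring of C6, C7, C8 and the two carbons of the nitrogen ring; C6 bears the methyl group, C7 one hydrogen, and C8 two hydrogens, H7 among them.

One level throughout, B3LYP-D3(BJ)/def2-SVP, gas phase, geometries and harmonic frequencies included; in this class one molecule passes through the saddle point; each barrier is taken from the minimum at the reactant end of the path. To the electronic barrier is added the change in zero-point energy, the energy that a molecule's vibrations keep even at absolute zero. This step's barrier: 61.6 kcal/mol in electronic energy, 58.3 kcal/mol with zero-point energy; the correction is -3.3 kcal/mol. 270 steps counted for the class: a median correction of -3.7 kcal/mol, four in five between -5.7 kcal/mol and -2.9 kcal/mol; this step's correction lies inside that range. With only the electronic barrier of a further step in hand: take off 3.7 kcal/mol, keep 2.0 kcal/mol as margin; at least four of five counted steps lay inside. On this step the rule predicts 57.9 kcal/mol, the calculation finds 58.3 kcal/mol, 0.4 kcal/mol away, inside the margin.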